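`O=[C:9]1[CH2:6][C@H:8](C2CCC2)[CH2:5]1`

Two bonds have to break here, C6-C8 and C5-C9, and nothing new is joined between atoms that start apart; C6-C9 rises to a double bond and C8-C5 rises to a double bond. With its labels, the whole reaction reads `O=[C:9]1[CH2:6][C@H:8](C2CCC2)[CH2:5]1>>O=[C:9]=[CH2:6].C1CC([CH:8]=[CH2:5])C1`.

The starting material is `O=C1CC(C2CCC2)C1`, labelled `O=[C:9]1[CH2:6][C@H:8](C2CCC2)[CH2:5]1`: a ketone whose carbonyl carbon, C9, sits in a four-membered ring. Going round that ring from the carbonyl, we meet C9, the methylene carbon C6, the ring carbon C8 and the methylene carbon C5, and then C9 again. Each methylene carbon is bonded to both C9 and C8, so C8 stands across the ring from the carbonyl carbon. C8 carries one hydrogen and the only substituent in the molecule, a cyclobutyl group, attached through one of its ring carbons. That group is a saturated ring of four carbons, and none of its bonds changes in this reaction.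

Cutting the ketone ring across gives two fragments of two ring carbons each, so one molecule becomes two. One fragment holds C9, C6 and the oxygen on C9: this is ketene, `C=C=O`, labelled `O=[C:9]=[CH2:6]`, with C6 as its methylene end. It carries no substituent. The other fragment holds C8 and C5: this is the alkene `C=CC1CCC1`, labelled `C1CC([CH:8]=[CH2:5])C1`, with C5 as its methylene end and C8 as the inner alkene carbon. The cyclobutyl group stays on C8 and ends up in this alkene, its ring intact, now bearing a vinyl group. Of the two four-membered rings in the starting material, the substituent ring is the one that survives.

For this reaction's class there is a card, counted over 32 reactions that we computed ourselves; as drawn, each is a [2+2] cycloreversion of a cyclobutanone to a ketene and an alkene, and each has a path that joins its two ends; all of them start from a 2-substituted cyclobutanone or a 3-substituted cyclobutanone. A barrier counts from the minimum at the reactant end of the path; all energies are electronic, at ωB97M-V/def2-TZVP//B3LYP-D3(BJ)/def2-SVP in the gas phase. The card's barriers have a median of 55.2 kcal/mol; eight of ten lie between 49.3 kcal/mol and 58.6 kcal/mol. The card's test on itself: each member is left out in turn and given the median of the others; the mean absolute error is 3.6 kcal/mol, and 41% of the estimates lie within two kcal/mol. Left out in its turn, this reaction is given 55.3 kcal/mol. Calculated, the barrier is 51.3 kcal/mol. This barrier lies inside the span in which eight of ten of the card's barriers lie. The estimate is 4.0 kcal/mol too high; this miss is about as large as the card's mean error, 3.6 kcal/mol. At the saddle point, C6-C8 measures 2.46 Å to 2.65 Å in eight of ten of the card's reactions, 2.58 Å by the card's estimate and 2.58 Å in the calculation; C5-C9 measures 1.68 Å to 1.81 Å in eight of ten of the card's reactions, 1.73 Å by the card's estimate and 1.72 Å in the calculation. By how far its bonds have changed, this is a central transition state.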